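Let us begin with the groups around the reacting atoms, and here is the reaction to read them from: `C/[N+:3]([CH2-:4])=[CH:2]\C#N.C[C:8](C#N)=[CH2:6]>>C[N:3]1[CH2:4][C@:8](C)(C#N)[CH2:6][C@@H:2]1C#N`. What sits on the partner that holds the nitrogen? N3 carries a methyl group and a formal plus charge, C4 is a methylene end with a formal minus charge, and C2 bears one hydrogen and a cyano group and is joined to N3 by a double bond. Now the other partner. C6 is a methylene end, and C8, at the far end of the double bond, carries a methyl group and a cyano group. So you have two carbon ends in each molecule: C2 and C4 in one, C6 and C8 in the other.

Which end meets which? The product tells you. Read its ring from the nitrogen and you pass C4, C8, C6 and C2 and come back to N3, which makes a five-membered ring. C2-C6 forms and C4-C8 forms, so two bonds form, each joining one partner to the other. Look at what they join: C2 and C8 each carry a cyano group, C4 and C6 are methylene ends, and so each new bond links a cyano-bearing carbon to a methylene carbon. C6-C8 drops to a single bond, and so does C2-N3.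

What becomes of the formal charges? They are gone from the product as drawn, where N3 is a neutral ring nitrogen that keeps its methyl group. And the cyano groups? One stays on C2, bonded to N3, and the other stays on C8, so they stand on ring atoms with C6 between them. C8 ends up with four carbon neighbours: C4, C6, its methyl carbon and its cyano carbon. Both C2 and C8 are drawn as stereocentres in the product.

How high is the barrier on the way to this ring? No structure was relaxed in a solvent: each number there rests on single points at the gas-phase geometries and is set against the gas phase; energies are electronic, at B3LYP-D3(BJ)/def2-SVP, the barrier counted from the complex of the two partners; 0.5 kcal/mol or less counts as about the same. This endo transition state has a barrier of 3.7 kcal/mol in the gas phase. With the conductor-like model, acetonitrile lowers the barrier by 0.3 kcal/mol; toluene lowers it by 0.1 kcal/mol: both count as about the same as in the gas phase. With SMD, acetonitrile lowers the barrier by 0.2 kcal/mol; toluene raises it by 0.1 kcal/mol: both count as about the same as in the gas phase. Which of the two continuum models is used, the conductor-like one or SMD, moves the barrier by no more than 0.5 kcal/mol for either solvent. The charges are IAO charges. The labelled atoms are C2, N3 and C4 of the partner that holds the nitrogen and C6 and C8 of the other partner, and at them C2-C6 and C4-C8 form and C6-C8 drops to a single bond, as does C2-N3. Signs aside, the labelled atoms bear 0.14 e less charge at the transition state than at the reactant end of the path. In every 100 steps computed alike whose labelled atoms bear over 0.10 e less charge, signs aside, at the transition state, acetonitrile in the conductor-like model lowers the barrier in 31, raises it in 33 and leaves it about the same in 36: this step belongs to the 36 with about the same barrier; in SMD acetonitrile leaves this step's barrier about the same.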